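Start with the drawing: `C1COC(C[C:1]#[CH:8])O1.C[S:2][OH:5]>>C[S@@:2](/[CH:8]=[CH:1]/CC1OCCO1)=[O:5]`. Look first at what sits on the reacting atoms. C8 is the end carbon of the alkyne and still carries its own hydrogen. C1 carries a methylene group. That methylene group leads on to a five-membered ring holding two oxygens. On the other molecule, S2 carries a methyl group and O5, and O5 carries H5. Partner A is `[CH:8]#[C:1]CC1OCCO1`, which bears C1 and C8, and partner B is `C[S:2][OH:5]`, which bears S2, H5 and O5. As drawn, from left to right, this step is a syn addition of a sulfenic acid to an alkyne over five centres, giving the vinyl sulfoxide.

Which bonds have to change, then? C1-H5 forms, C8-S2 forms and O5-H5 breaks. So H5 has to travel from oxygen to carbon while sulfur finds the other alkyne carbon. How many stages does that take? The path has a single stage. What does the saddle point look like? There you find lengths of 1.44 Å for C1-H5 and 2.34 Å for C8-S2 and 1.17 Å for O5-H5 at the transition state. Compare the breaking bond with its starting value, O5-H5 measuring 0.98 Å at the reactant end of the path. Now compare the new bonds with their final values, C1-H5 measuring 1.10 Å at the product end of the path and C8-S2 measuring 1.81 Å.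

How far has each bond come? By bond order is meant the Wiberg bond order in the IAO basis, by charge the IAO charge, at B3LYP-D3(BJ)/def2-SVP. Take H5 on its own: O5-H5 has covered 39% of the way to its product bond order at the transition state and C1-H5 has covered 39% of the way to its product bond order. For this atom, at the transition state, O5-H5 and C1-H5 are about equally far along, and along the path O5-H5 and C1-H5 change together. Over on the sulfur side, C8-S2 has covered 46% of the way to its product bond order at the transition state. Where does that place the saddle point? The three forming and breaking bonds have made 41% of their change in bond order on average, and the saddle point is central.

Which partner gives electrons? Partner B has given up 0.17 e of charge at the transition state, and partner A has taken up 0.17 e of charge at the transition state. You can see this on sulfur, with 0.33 e on S2 at the reactant end of the path and 0.64 e on S2 at the transition state.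

How high is the barrier? Unless the sentence names something else, read every energy as electronic energy at ωB97M-V/def2-TZVP on geometries from B3LYP-D3(BJ)/def2-SVP in the gas phase and every barrier as measured from the complex of the two partners. The calculation gives a 23.8 kcal/mol barrier above the complex of the two partners, in electronic energy at ωB97M-V/def2-TZVP//B3LYP-D3(BJ)/def2-SVP in the gas phase. What does it cost to bend each partner into shape? The electronic distortion energy of partner B at B3LYP-D3(BJ)/def2-SVP in the gas phase, 20.6 kcal/mol, is larger than that of partner A, 18.7 kcal/mol. Now take the separated molecules as the starting point: the 18.7 kcal/mol of electronic energy to distort partner A, the 20.6 kcal/mol of electronic energy to distort partner B and the electronic interaction energy of -32.4 kcal/mol between them add up to the barrier of 6.9 kcal/mol in electronic energy above the separated molecules at B3LYP-D3(BJ)/def2-SVP in the gas phase. And where does the step end? It closes with a reaction energy that comes to -21.5 kcal/mol between the minima at the two ends of the path, in electronic energy at ωB97M-V/def2-TZVP//B3LYP-D3(BJ)/def2-SVP in the gas phase.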